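The reactant end of the path holds the two partners on the left of `O=[C:3]=[C:5](Cl)Cl.Clc1cccc(C[C:4]#[CH:2])c1>>O=[C:3]1[C:5](Cl)(Cl)[C:4](Cc2cccc(Cl)c2)=[CH:2]1`. The step drawn here, read from left to right, is a [2+2] cycloaddition of a ketene with an alkyne to a cyclobutenone. In `O=[C:3]=[C:5](Cl)Cl`, C3 carries the oxygen and is double-bonded to C5, and C5 carries both chlorine atoms. In `Clc1cccc(C[C:4]#[CH:2])c1`, C2 is the terminal carbon with its hydrogen, triple-bonded to C4, and C4 bears a methylene group joined to a chlorophenyl ring. Two bonds form, C5-C4 and C3-C2. C5-C3 drops to a single bond, and C2-C4 drops to a double bond. The oxygen stays on C3 and both chlorine atoms stay on C5. The hydrogen stays on C2 and the methylene group stays on C4. The drawn product carries a four-membered ring, with a carbonyl group and a carbon bearing both chlorine atoms as ring neighbours. Two things stay open in these drawings: where the transition state lies on the way, and whether the two new bonds change together or one after the other.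

For the path, here the level is B3LYP-D3(BJ)/def2-SVP in the gas phase, energies are told in electronic energy and a barrier is measured from the complex of the two partners, save where something else is named. For the bonds, by bond order is meant the Wiberg bond order in the IAO basis, by charge the IAO charge. The atoms to look at are C5 and C4, and C3 and C2, the pairs that the new bonds join. The point at 1% of the stretch of the path in which the bonds change has an electronic energy at B3LYP-D3(BJ)/def2-SVP in the gas phase of 11.4 kcal/mol above the complex of the two partners, with 3.01 Å for C5-C4 (bond order 0.01), 2.38 Å for C3-C2 (0.11).

Where does the transition state lie on this path? 20% of the stretch of the path in which the bonds change lies before the transition state.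

How far have the bond changes come there? Judged by how far the bond changes have come at the transition state, 26% on average (under 40% early, over 60% late), the transition state is early; the per cent of the stretch says where it lies on the way, which is another measure.

How high does the path stand at that transition state? The climb comes out as a barrier of 16.8 kcal/mol in electronic energy above the complex of the two partners at B3LYP-D3(BJ)/def2-SVP in the gas phase, right beside a barrier of 20.4 kcal/mol in electronic energy above the complex of the two partners at ωB97M-V/def2-TZVP//B3LYP-D3(BJ)/def2-SVP in the gas phase.

Which of the two new bonds has come further at the transition state? At the transition state, C5-C4 is less advanced than C3-C2.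

Do C5-C4 and C3-C2 change together or one after the other? Along the path C3-C2 changes before C5-C4. The path runs in two stages through a single transition state, with no minimum between them.

At which places along the stretch does each of them reach its midway mark? C3-C2 is half changed at 22% of the stretch of the path in which the bonds change, and C5-C4 is half changed at 71% of that stretch.

Back to the pairs C5 with C4 and C3 with C2, now at the close of the stretch. The point at 99% of the stretch of the path in which the bonds change has an electronic energy at B3LYP-D3(BJ)/def2-SVP in the gas phase of 14.3 kcal/mol below the complex of the two partners, with 1.66 Å for C5-C4 (bond order 0.91), 1.48 Å for C3-C2 (1.01). The path goes on beyond the point at 99% of that stretch: the energy there is still 37.0 kcal/mol above the minimum at the product end of the path. The calculation gives a reaction energy of -51.3 kcal/mol in electronic energy between the minima at the two ends of the path at B3LYP-D3(BJ)/def2-SVP in the gas phase.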